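Student: How high is the barrier when the formyl group of `CC(C)=CCC=O` moves along the chain to give `C=CC(C)(C)C=O`, and what does the transition state look like?

Tutor: Let us begin where a forecaster began who saw only the two structures. The forecaster pictured the aldehyde carbon as a migrating group that would sit astride a chain of three carbons at the top of the path. It reasoned that this carbon would be only weakly bound to either end of the chain. The forecaster thought that a shift of this kind would lack an easy passage, so the barrier should be intrinsically costly. It reasoned that the carbonyl group could take up spin or charge on the migrating carbon, which should ease the cost of the partly broken bonds. The forecaster judged that both partial bonds should be long. It expected the bond to the carbon with the two methyl groups to be the longer one, and it thought the old bond would already be far along in breaking. The forecaster assumed that the near symmetry of the exchange would keep the transition state central.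

Now read the drawings for yourself. In `C[C:8](C)=[CH:5][CH2:4][CH:3]=O` the aldehyde carbon C3 is attached to the methylene carbon C4, and C8 bears the two methyl groups. In `C[C:8](C)([CH:3]=O)[CH:5]=[CH2:4]` C3 stands on C8 and C4 is a terminal methylene end. So C8-C3 forms and C4-C3 breaks. C8-C5 drops to a single bond, and C4-C5 rises to a double bond. The reacting atoms C3, C4, C5 and C8 form a ring of four atoms at the transition state.

What about the geometry? Take the new bond to begin with. The optimised saddle point has C8-C3 measuring 2.08 Å at the transition state, against C8-C3 measuring 1.53 Å at the product end of the path. On this distance, the blind forecast of 2.30 Å for C8-C3 at the transition state is 0.22 Å longer than the calculated value. The other bond starts as C4-C3 measuring 1.52 Å at the reactant end of the path, and at the top of the path the calculation finds C4-C3 measuring 2.09 Å at the transition state. The forecast of 2.15 Å for C4-C3 is 0.06 Å longer than the calculated value and counts as a hit. The motion across the saddle point belongs to a single imaginary frequency of 768i cm-1.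

Distances tell one part of the story, and bond orders tell how much bonding is left. A word on terms: by bond order is meant the Wiberg bond order in the IAO basis, by charge the IAO charge, at B3LYP-D3(BJ)/def2-SVP. The structure shows C8-C3 with a bond order of 0.39 at the transition state and C4-C3 with a bond order of 0.42. Along the carbon chain it shows C4-C5 with a bond order of 1.31 and C8-C5 with a bond order of 1.26. Put as progress, C8-C3 has made 40% of its change in bond order, while C4-C3 has made 58% of its change in bond order. For the pair, the two forming and breaking bonds have made 49% of their change in bond order on average. As to where the saddle point lies along the path, the blind forecast that the transition state would be central holds: this is a central transition state.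

That leaves your question about the height. The convention comes before any energy: barriers are counted from the minimum at the reactant end of the path; unless something else is named they are given in electronic energy, in the gas phase, at ωB97M-V/def2-TZVP//B3LYP-D3(BJ)/def2-SVP. Between the two ends, the computed profile has a reaction energy in electronic energy between the minima at the two ends of the path at ωB97M-V/def2-TZVP//B3LYP-D3(BJ)/def2-SVP in the gas phase that comes to 2.6 kcal/mol. The climb from the aldehyde to the ring of four atoms comes out as a barrier of 64.5 kcal/mol in electronic energy above the minimum at the reactant end of the path at ωB97M-V/def2-TZVP//B3LYP-D3(BJ)/def2-SVP in the gas phase. For the height, then, the blind forecast of 46.0 kcal/mol for the barrier in electronic energy above the minimum at the reactant end of the path at ωB97M-V/def2-TZVP//B3LYP-D3(BJ)/def2-SVP in the gas phase lies 18.5 kcal/mol under the calculated value.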